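The bonds that have to be made and broken are read from the drawn reaction: `COC(=O)[c:5]1c(=O)o[cH:6][cH:9][cH:1]1.c1csc([CH:7]=[CH2:3])n1>>COC(=O)[C@@:5]12C(=O)O[C@@H:6]([CH:9]=[CH:1]1)[CH2:3][C@H:7]2c1nccs1`. The step drawn here, read from left to right, is a Diels-Alder reaction of a 2-pyrone with an alkene.

Two bonds form, C5-C7 and C6-C3, and no bond breaks. Four further bonds change their order. C7-C3 drops to a single bond, C5-C1 drops to a single bond, and C9-C6 drops to a single bond, while C1-C9 rises to a double bond.

The pyrone, `COC(=O)[c:5]1c(=O)o[cH:6][cH:9][cH:1]1`, is a six-membered ring of five carbons and one oxygen. The ring oxygen is bonded to C6 on one side and to the lactone carbonyl carbon on the other, and that carbonyl carbon is bonded to C5. C5 carries a methyl ester group and no hydrogen, whereas C6, C9 and C1 each carry one hydrogen. The alkene, `c1csc([CH:7]=[CH2:3])n1`, is a thiazole ring with a vinyl group on the ring carbon between sulfur and nitrogen. C7 is the vinyl carbon bonded to that ring carbon and carries one hydrogen, and C3 is the methylene end. C5 and C6, the two ring atoms that react, are joined to C7 and C3 respectively.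

In the product, `COC(=O)[C@@:5]12[CH:1]=[CH:9][C@@H:6]([CH2:3][C@H:7]1c1nccs1)OC2=O`, the new bonds make C5 and C6 the bridgeheads of a bicyclic skeleton. Three two-atom bridges link them: the lactone carbonyl carbon with the ring oxygen, C1 with C9, and C7 with C3. C5 now bears the ester group and no hydrogen, C6 keeps its hydrogen and its ring oxygen, and C7 bears the thiazole ring.

Geometries from B3LYP-D3(BJ)/def2-SVP; on them electronic energies in the gas phase, barriers from the separated molecules. This step's barrier is 14.7 kcal/mol at M06-2X/def2-TZVP and 14.7 kcal/mol at ωB97M-V/def2-TZVP: it moves by 0.0 kcal/mol. Among the 31 steps of its class computed alike the median move is 0.0 kcal/mol; between -0.4 kcal/mol and +0.5 kcal/mol lie eight of ten: this step lies inside that span. The class's median move, 0.0 kcal/mol, is small: what counts on a next step of this class computed alike is the allowance: the barrier at M06-2X/def2-TZVP with the median added came within 0.5 kcal/mol of the barrier at ωB97M-V/def2-TZVP in eight of ten or more of these steps. Tried on this step: 14.7 kcal/mol expected, 14.7 kcal/mol found at ωB97M-V/def2-TZVP: off by 0.0 kcal/mol, inside the allowance.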